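Start with the ring of atoms in which the bonds change, and you will find it in this reaction: `C/[N+:8]([O-:7])=[CH:5]/C#N.CN(C)[C:9]#[N:4]>>CN(C)[C:9]1=[N:4][C@@H:5](C#N)[N:8](C)[O:7]1`. Trace it yourself: C5, N4, C9, O7, N8 and back to C5. At the saddle point these reacting atoms form a ring of five atoms. As drawn, from left to right, this step is a 1,3-dipolar cycloaddition of a nitrone to a nitrile.

What do the structures tell you? On the left, N8 carries the positive charge and O7 the negative one, while C5 bears the cyano group and C9 the dimethylamino group. C5-N4 forms and O7-C9 forms. C5-N8 drops to a single bond, and N4, triply bonded to C9 on the left, is doubly bonded to it on the right.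

The saddle point and the minima on both sides were optimised at B3LYP-D3(BJ)/def2-SVP, and every other level you meet today is a single point on those geometries. So two questions are open. How high is the barrier, and how far does its value differ from level to level?

What follows is electronic energy at B3LYP-D3(BJ)/def2-SVP in the gas phase wherever nothing else is named, with each barrier counted from the separated molecules. The calculation gives a barrier of 10.1 kcal/mol in electronic energy above the separated molecules at B3LYP-D3(BJ)/def2-SVP in the gas phase. For the two sides of the step you get a reaction energy of -32.1 kcal/mol in electronic energy between the separate, relaxed molecules of the two sides at B3LYP-D3(BJ)/def2-SVP in the gas phase.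

Now take one functional after another, and within each, one basis set after another. What does M06-2X/6-31G(d) say? This single point has a barrier of 11.1 kcal/mol in electronic energy above the separated molecules at M06-2X/6-31G(d)//B3LYP-D3(BJ)/def2-SVP in the gas phase. The two sides come out with a reaction energy of -40.3 kcal/mol in electronic energy between the separate, relaxed molecules of the two sides at M06-2X/6-31G(d)//B3LYP-D3(BJ)/def2-SVP in the gas phase. In electronic energy in the gas phase, the change from B3LYP-D3(BJ)/def2-SVP to M06-2X/6-31G(d)//B3LYP-D3(BJ)/def2-SVP moves the barrier, counted from the separated molecules, by 1.0 kcal/mol, which counts as about the same.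

Stay with that functional and take the next basis set. What do you find at M06-2X/def2-TZVP? Here the step has a barrier of 14.9 kcal/mol in electronic energy above the separated molecules at M06-2X/def2-TZVP//B3LYP-D3(BJ)/def2-SVP in the gas phase. Its two sides show a reaction energy of -33.9 kcal/mol in electronic energy between the separate, relaxed molecules of the two sides at M06-2X/def2-TZVP//B3LYP-D3(BJ)/def2-SVP in the gas phase. In electronic energy in the gas phase, the change from B3LYP-D3(BJ)/def2-SVP to M06-2X/def2-TZVP//B3LYP-D3(BJ)/def2-SVP raises the barrier, counted from the separated molecules, by 4.8 kcal/mol.

On to the last functional, and again the two basis sets in turn. What about PBE0-D3(BJ)/def2-SVP? The step now has a barrier of 8.7 kcal/mol in electronic energy above the separated molecules at PBE0-D3(BJ)/def2-SVP//B3LYP-D3(BJ)/def2-SVP in the gas phase. For its two sides you read a reaction energy of -40.2 kcal/mol in electronic energy between the separate, relaxed molecules of the two sides at PBE0-D3(BJ)/def2-SVP//B3LYP-D3(BJ)/def2-SVP in the gas phase. In electronic energy in the gas phase, the change from B3LYP-D3(BJ)/def2-SVP to PBE0-D3(BJ)/def2-SVP//B3LYP-D3(BJ)/def2-SVP lowers the barrier, counted from the separated molecules, by 1.4 kcal/mol.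

And PBE0-D3(BJ)/def2-TZVP, the final level of the set? The same structures yield a barrier of 12.7 kcal/mol in electronic energy above the separated molecules at PBE0-D3(BJ)/def2-TZVP//B3LYP-D3(BJ)/def2-SVP in the gas phase. The two sides stand at a reaction energy of -34.9 kcal/mol in electronic energy between the separate, relaxed molecules of the two sides at PBE0-D3(BJ)/def2-TZVP//B3LYP-D3(BJ)/def2-SVP in the gas phase. In electronic energy in the gas phase, the change from B3LYP-D3(BJ)/def2-SVP to PBE0-D3(BJ)/def2-TZVP//B3LYP-D3(BJ)/def2-SVP raises the barrier, counted from the separated molecules, by 2.6 kcal/mol.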